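The forecaster saw the two drawn reactants, the drawn product, the list of bonds that change and the setting of the calculation; no energy, no length and no bond order was available to it. The structures themselves say the following. One reactant, `[CH:7]#[N+:3][O-:5]`, is a chain of three heavy atoms, with a formal positive charge on N3 and a formal negative charge on O5. The other reactant, `[CH2:8]=[CH:9]C(=O)C(C)C`, carries a terminal alkene next to a ketone that bears an isopropyl group. In the names used from now on, partner A is `[CH:7]#[N+:3][O-:5]`, which bears N3, O5 and C7, and partner B is `[CH2:8]=[CH:9]C(=O)C(C)C`, which bears C8 and C9. In the product `CC(C)C(=O)[C@@H:9]1[CH:7]=[N:3][O:5][CH2:8]1` a ring of five atoms has closed. C7-C9 forms and O5-C8 forms, so the acyl group ends up on the ring carbon C9, next to C7.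

On the lengths, the forecaster reasoned that conjugation with the ketone would draw electron density away from C8, so that the oxygen end of the three-atom chain should find a willing partner at the alkene terminus. It reasoned that the acyl group on C9 would get in the way of the approaching carbon, so that C7-C9 should be the longer of the two new bonds at the saddle point. The forecaster expected O5-C8 to be the shorter one, though it thought that this contact would still be long. On the barrier, the forecaster argued that the three-atom reactant is small and that the ketone should make the alkene reactive, so that the climb should be an easy one. It expected a slight penalty for attack by carbon at the substituted alkene carbon. On the look of the saddle point, the forecaster thought that an energy-releasing ring closure of this kind should pass an early transition state, with long forming bonds and an alkene that would have changed little.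

Now the calculation, beginning with geometry. At the saddle point the reacting atoms form a ring of five atoms, with the enone s-trans, and the path runs in one stage. The optimised structure has C7-C9 at 2.20 Å at the transition state, against C7-C9 at 1.51 Å at the product end of the path. On this carbon-carbon contact, the blind forecast of 2.30 Å for C7-C9 at the transition state came out 0.10 Å too long, which counts as a hit. The second new bond appears as O5-C8 at 2.28 Å, against O5-C8 at 1.45 Å at the product end of the path. The blind forecast of 2.15 Å for O5-C8 at the transition state came out 0.13 Å too short, which counts as a hit. The guess that C7-C9 would be longer than O5-C8 at the saddle point, however, did not hold.

The height of the saddle point is the next question, and a convention is needed for it: what follows is electronic energy at ωB97M-V/def2-TZVP on geometries from B3LYP-D3(BJ)/def2-SVP in the gas phase wherever nothing else is named, with each barrier counted from the separated molecules. On the geometry level itself the climb comes out as a barrier of 8.3 kcal/mol in electronic energy above the separated molecules at B3LYP-D3(BJ)/def2-SVP in the gas phase. A split of this number into parts is available: the 18.9 kcal/mol of electronic energy to distort partner A, the 4.3 kcal/mol of electronic energy to distort partner B and the electronic interaction energy of -14.9 kcal/mol between them add up to the barrier of 8.3 kcal/mol in electronic energy above the separated molecules at B3LYP-D3(BJ)/def2-SVP in the gas phase. With the refined energies the calculation gives a barrier of 11.9 kcal/mol in electronic energy above the separated molecules at ωB97M-V/def2-TZVP//B3LYP-D3(BJ)/def2-SVP in the gas phase. For this quantity, the blind forecast of 10.5 kcal/mol for the barrier in electronic energy above the separated molecules at ωB97M-V/def2-TZVP//B3LYP-D3(BJ)/def2-SVP in the gas phase came out 1.4 kcal/mol too low, which counts as a hit. The ring closure as a whole comes with a reaction energy of -46.0 kcal/mol in electronic energy between the separate, relaxed molecules of the two sides at ωB97M-V/def2-TZVP//B3LYP-D3(BJ)/def2-SVP in the gas phase.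

What remains is how far the bonding has changed at the saddle point. Here by bond order is meant the Wiberg bond order in the IAO basis, by charge the IAO charge, at B3LYP-D3(BJ)/def2-SVP. The two new contacts show a bond order of 0.29 for C7-C9 at the transition state and a bond order of 0.26 for O5-C8. Within the two partners the analysis finds a bond order of 2.16 for C7-N3, a bond order of 1.59 for C9-C8 and a bond order of 1.42 for N3-O5. As a measure of progress, the two forming bonds have made 29% of their change in bond order on average. As to the position of the saddle point along the path, the blind forecast that the transition state would be early holds: the saddle point is early.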